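`COC(=O)[N-:3]/[N+:7](C)=[N:5]/C.C[C:8]#[C:1]Br`

The ring of atoms in which the bonds change has five members: N3, N7 and N5 come from one molecule, C1 and C8 from the other. The step as drawn is `COC(=O)[N-:3]/[N+:7](C)=[N:5]/C.C[C:8]#[C:1]Br>>COC(=O)[N:3]1[N:7](C)[N:5](C)[C:1](Br)=[C:8]1C`.

As drawn, from left to right, this step is a 1,3-dipolar cycloaddition of an azimine to an alkyne.

What does each side hold? On the left stands `C/[N:5]=[N+:7](\C)[N-:3]C(=O)OC`, an open chain of three nitrogen atoms: N3 bears the formal negative charge, N7 bears the formal positive charge, and N5-N7 is a double bond. Beside it stands `C[C:8]#[C:1]Br`, in which C1-C8 is a triple bond. On the right stands one neutral molecule, `COC(=O)N1C(C)=C(Br)N(C)N1C`, a five-membered ring of three nitrogen atoms in a row and two carbon atoms.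

Which bonds are new? N5-C1 forms and N3-C8 forms, and these two new bonds close the ring.

Which bonds are gone? No bond breaks outright as drawn. N5-N7 drops to a single bond, C1-C8 drops to a double bond, and the formal charges on N3 and N7 are gone.

What sits at the reacting atoms? A bromine atom stands on C1, and a methyl group stands on C8. N5 and N7 each carry a methyl group. N3 carries the ester group.

The class is one in which two molecules become one; each reaction energy is the difference between the separate, relaxed molecules of the two sides: what the product side has, less what the reactant side has; a single level serves throughout, B3LYP-D3(BJ)/def2-SVP in the gas phase, for geometries and harmonic frequencies too. The electronic reaction energy of this step, -69.5 kcal/mol, becomes -65.9 kcal/mol with zero-point energy: the correction amounts to +3.6 kcal/mol. The correction is a change in zero-point energy, the energy that every vibration keeps even at absolute zero: two molecules end as one, so free motion has turned into further vibrations, and the product side holds more zero-point energy. Leaving the class aside and counting all 22,029 computed steps in which two molecules become one, none larger than 28 non-hydrogen atoms, the median correction is +4.5 kcal/mol, four in five from +3.4 kcal/mol to +5.6 kcal/mol; a step of an unknown class can go by this: add 4.5 kcal/mol to its electronic reaction energy, give or take 1.1 kcal/mol. That count is mostly of cycloadditions, though, and a whole class of any kind can lie outside its margin. Counting this class alone, 413 steps give a median correction of +4.1 kcal/mol, four in five between +3.6 kcal/mol and +4.5 kcal/mol; this step's own correction lies at the lower end of that range. For a further step of the class: add 4.1 kcal/mol to its electronic reaction energy to obtain the one with zero-point energy; margin 0.5 kcal/mol (how far that range reaches from its median); such a margin covers the correction alone and says nothing of how accurate either reaction energy is. For this step the coarser estimate is -65.0 kcal/mol, the computed value -65.9 kcal/mol: 0.9 kcal/mol away, inside the coarser rule's margin of 1.1 kcal/mol. The class's rule yields -69.5 kcal/mol plus 4.1 kcal/mol, that is -65.4 kcal/mol, and leaves 0.5 kcal/mol to the computed -65.9 kcal/mol: inside the class's margin of 0.5 kcal/mol; the nearer estimate is the class's.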